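Start with the atoms that react. In `[CH:3]#[N+:4][CH2-:5]`, C3 carries one hydrogen and is triply bonded to N4, N4 bears the positive charge, and C5 is a methylene end that bears the negative charge. In `COC(OC)/[CH:8]=[CH:2]\C`, a double bond joins C8 and C2. C8 carries a carbon with two methoxy groups on it, C2 carries a methyl group, and these two groups are drawn on the same side of the double bond.

Put side by side, the two partners give `[CH:3]#[N+:4][CH2-:5].COC(OC)/[CH:8]=[CH:2]\C>>COC(OC)[C@@H:8]1[CH2:5][N:4]=[CH:3][C@@H:2]1C`. As drawn, from left to right, this step is a 1,3-dipolar cycloaddition of a nitrile ylide to an alkene.

Reading across the arrow, two bonds form, C3-C2 and C5-C8, while C2-C8 drops to a single bond and C3-N4 drops from a triple to a double bond. C8 keeps the carbon with its two methoxy groups, and C2 keeps its methyl group. C5 now stands between N4 and C8, and C3 between N4 and C2. The product holds a five-membered ring with one nitrogen atom in it, and the formal charges of the drawing are gone.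

The drawing leaves open what the path looks like, and the calculation has to speak to that. What follows is electronic energy at B3LYP-D3(BJ)/def2-SVP in the gas phase, with each barrier counted from the complex of the two partners, wherever nothing else is named. By bond order is meant the Wiberg bond order in the IAO basis.

Where does the transition state lie? 34% of the stretch of the path in which the bonds change lies before the transition state. The atoms to look at are C3 with C2 and C5 with C8: 34% into the stretch of the path in which the bonds change, the electronic energy at B3LYP-D3(BJ)/def2-SVP in the gas phase stands at 11.1 kcal/mol above the complex of the two partners; C3-C2 is 2.42 Å long (bond order 0.25), C5-C8 is 2.47 Å long (0.23).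

How high is the pass? The calculation finds a barrier that comes to 11.1 kcal/mol in electronic energy above the complex of the two partners at B3LYP-D3(BJ)/def2-SVP in the gas phase. Beside it stands a barrier that comes to 12.1 kcal/mol in electronic energy above the complex of the two partners at ωB97M-V/def2-TZVP//B3LYP-D3(BJ)/def2-SVP in the gas phase.

How far have the forming bonds changed at the transition state? At the transition state the two forming bonds stand, on average, at 24% of their change in bond order; under 40% counts as early and over 60% as late, so it is early; the per cent of the stretch measures something else, the place on the way.

Which of C3-C2 and C5-C8 has come further at that saddle point? At the transition state, C3-C2 and C5-C8 are about equally far along.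

And along the whole path, do the two bonds change together or one after the other? Along the path C5-C8 and C3-C2 change together. The path has a single stage.

Then the atoms to look at are again C3 with C2 and C5 with C8: 96% into the stretch of the path in which the bonds change, the electronic energy at B3LYP-D3(BJ)/def2-SVP in the gas phase stands at 47.4 kcal/mol below the complex of the two partners; C3-C2 is 1.68 Å long (bond order 0.93), C5-C8 is 1.78 Å long (0.91). From the point at 96% of that stretch the energy has 17.3 kcal/mol yet to fall to the minimum at the product end of the path. The step comes out with a -64.7 kcal/mol reaction energy in electronic energy between the minima at the two ends of the path at B3LYP-D3(BJ)/def2-SVP in the gas phase. This step's reaction energy is better taken from ωB97M-V/def2-TZVP, which on the same geometries gives -72.3 kcal/mol.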